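Notes to self: what sits on the reacting atoms in `C[C:2](C)=[S+:7][O-:1].COC(=O)[C:6](SC)=[CH2:9]>>COC(=O)[C@:6]1(SC)[C:2](C)(C)[S:7][O:1][CH2:9]1`. C2 carries two methyl groups and is double-bonded to S7, which has the formal positive charge and holds O1 with the formal negative one. C6 carries the ester group and the methylthio group, and C9 is a bare methylene end joined to C6 by a double bond.

The step drawn here, read from left to right, is a 1,3-dipolar cycloaddition of a sulfine (a thiocarbonyl oxide) to an alkene.

C2-C6 forms and O1-C9 forms, while C2-S7 drops to a single bond and C6-C9 drops to a single bond. The product is a ring of five atoms: C6, C2, S7, O1 and C9. The transition state in question is exo, with the ester carbonyl group s-trans to the reacting C6-C9 double bond.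

The forecaster reasoned that joining C2 to C6 would bring the two methyl groups right up against the ester and methylthio groups. It reasoned that this should push the barrier somewhat above that of a plainer pair of partners. The forecaster thought the two groups on C6 would stabilise developing radical or charged character and partly offset that cost. For the overall energy the forecaster reasoned that a weak carbon-sulfur pi bond and one more pi bond would be traded for two sigma bonds and that the charge separation of the dipole would be quenched. It expected the weak oxygen-sulfur single bond and the quaternary centre at C6 to trim the energy released, but it still expected the step to run clearly downhill.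

Now to pin down what "the barrier" means here. The level is ωB97M-V/def2-TZVP//B3LYP-D3(BJ)/def2-SVP in the gas phase and the energies are given in electronic energy, unless something else is named; a barrier is counted from the separated molecules.

On that convention this saddle point has an 18.2 kcal/mol barrier in electronic energy above the separated molecules at ωB97M-V/def2-TZVP//B3LYP-D3(BJ)/def2-SVP in the gas phase. The blind forecast of 21.0 kcal/mol for the barrier in electronic energy above the separated molecules at ωB97M-V/def2-TZVP//B3LYP-D3(BJ)/def2-SVP in the gas phase came out 2.8 kcal/mol too high.

Then up the ladder of energy kinds. The next rung is a 19.4 kcal/mol barrier in electronic energy with zero-point energy above the separated molecules at ωB97M-V/def2-TZVP//B3LYP-D3(BJ)/def2-SVP in the gas phase. Enthalpy comes next, as an 18.8 kcal/mol barrier in enthalpy above the separated molecules at ωB97M-V/def2-TZVP//B3LYP-D3(BJ)/def2-SVP in the gas phase. The free-energy rung is a 33.3 kcal/mol barrier in free energy (harmonic, 1 atm) above the separated molecules at ωB97M-V/def2-TZVP//B3LYP-D3(BJ)/def2-SVP in the gas phase.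

Grimme's treatment of low modes puts each vibration's entropy between that of a harmonic oscillator and that of a free rotor, the softer the vibration the closer to the rotor, while zero-point energy and enthalpy stay harmonic. With that treatment the calculation has a 33.7 kcal/mol barrier in free energy (low modes after Grimme, 1 atm) above the separated molecules at ωB97M-V/def2-TZVP//B3LYP-D3(BJ)/def2-SVP in the gas phase.

The standard state is the last thing to vary. The harmonic treatment then comes to a 31.4 kcal/mol barrier in free energy (harmonic, 1 M) above the separated molecules at ωB97M-V/def2-TZVP//B3LYP-D3(BJ)/def2-SVP in the gas phase. The Grimme treatment comes to a 31.8 kcal/mol barrier in free energy (low modes after Grimme, 1 M) above the separated molecules at ωB97M-V/def2-TZVP//B3LYP-D3(BJ)/def2-SVP in the gas phase.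

From the second starting point the calculation gives a 25.9 kcal/mol barrier in electronic energy above the complex of the two partners at ωB97M-V/def2-TZVP//B3LYP-D3(BJ)/def2-SVP in the gas phase. Its free-energy counterpart is a 28.8 kcal/mol barrier in free energy (harmonic, 1 atm) above the complex of the two partners at ωB97M-V/def2-TZVP//B3LYP-D3(BJ)/def2-SVP in the gas phase.

Last, where the step leads.

The step has a reaction energy in electronic energy between the separate, relaxed molecules of the two sides at ωB97M-V/def2-TZVP//B3LYP-D3(BJ)/def2-SVP in the gas phase that comes to -26.2 kcal/mol. The blind forecast of -30.0 kcal/mol for the reaction energy in electronic energy between the separate, relaxed molecules of the two sides at ωB97M-V/def2-TZVP//B3LYP-D3(BJ)/def2-SVP in the gas phase came out 3.8 kcal/mol too low. The path has a reaction energy in electronic energy between the minima at the two ends of the path at ωB97M-V/def2-TZVP//B3LYP-D3(BJ)/def2-SVP in the gas phase that comes to -17.7 kcal/mol. The path also has a reaction energy in electronic energy between the minima at the two ends of the path at B3LYP-D3(BJ)/def2-SVP in the gas phase that comes to -22.0 kcal/mol.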